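The bonds to be made and broken are read from the labels of the reaction as drawn: `C[Si](C)(C)C[C:6](=[CH2:1])[N-:3][N+:5]#[C:8]C>>C[Si](C)(C)C[C:6]1=[N:3][N:5]=[C:8](C)[CH2:1]1`. As drawn, from left to right, this step is a 1,5-electrocyclisation of an N-vinyl nitrile imine.

One bond forms, C8-C1, and no bond breaks outright; the other changes are changes of order between atoms that stay joined. The reactant is an open chain of five reacting atoms, C1, C6, N3, N5 and C8, linked in that sequence. At one end stands C1, a methylene carbon with two hydrogens, joined by a double bond to C6. C6 carries the trimethylsilylmethyl group, a methylene link to a silicon atom with three methyl groups, and its remaining bond goes to N3. N3 bears the formal negative charge and has no hydrogen. It is bonded to N5, which bears the formal positive charge. N5 is triply bonded to C8, and C8, at the other end of the chain, carries a methyl group. The two formal charges stand on neighbouring nitrogen atoms, and the molecule as a whole is neutral.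

C8-C1 forms between the two ends of the chain, so a ring closes. C8-N5 drops to a double bond. C6-C1 drops to a single bond. N3-C6 rises to a double bond. N3-N5 is drawn as a single bond on both sides of the arrow. The product is a neutral ring of five atoms, in which the methylene carbon C1 now stands between C6 and C8; C6 still bears the trimethylsilylmethyl group and C8 the methyl group, and neither nitrogen carries a formal charge.

In this class one molecule passes through the saddle point; level, geometries and harmonic frequencies: B3LYP-D3(BJ)/def2-SVP, gas phase; both barriers count from the reactant at its lowest located minimum. The energy that vibrations keep at absolute zero, the zero-point energy, differs between starting point and saddle point: that difference is added. In electronic energy 16.6 kcal/mol, with zero-point energy 16.1 kcal/mol: this reaction's correction comes to -0.5 kcal/mol. Over 99 counted reactions of the class: a median of -0.7 kcal/mol, -0.8 kcal/mol to -0.5 kcal/mol for four in five. A margin of 0.2 kcal/mol around the electronic barrier less 0.7 kcal/mol took in at least four in five of these reactions: keep it for a further reaction. What the median correction gives here, 15.9 kcal/mol, misses the computed 16.1 kcal/mol by 0.2 kcal/mol: inside the margin.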